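Student: How high is the barrier of `CC/[CH:1]=[CH:7]/[CH:8]=[CH2:6].O=[N+]([O-])[C:5]#[C:4]C(F)(F)F>>CC[C@@H:1]1[CH:7]=[CH:8][CH2:6][C:5]([N+](=O)[O-])=[C:4]1C(F)(F)F`, and does the number depend on the level of theory?

Tutor: Start with the bonds. C6-C5 and C1-C4 are the two that form, and they close a six-membered ring in the product. Inside the diene, C7-C1 drops to a single bond, C6-C8 drops to a single bond and C8-C7 rises to a double bond. C5-C4 is drawn triple on the left and double on the right. The nitro group stays on C5, the trifluoromethyl group stays on C4 and the ethyl group stays on C1. The step drawn here, read from left to right, is a Diels-Alder reaction with an alkyne as the dienophile.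

The saddle point and the minima on both sides were optimised at B3LYP-D3(BJ)/def2-SVP, and at the saddle point the reacting atoms form a ring of six atoms. Every other level you meet below is a single point on those structures. Two questions are open: how high is the saddle point at the level of its own geometry, and how far do the other levels differ from that?

Here the level is B3LYP-D3(BJ)/def2-SVP in the gas phase, energies are told in electronic energy and a barrier is measured from the separated molecules, save where something else is named. The calculation assigns this step a 2.5 kcal/mol barrier at B3LYP-D3(BJ)/def2-SVP in the gas phase, in electronic energy, above the separated molecules.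

Now the other levels, one basis set after another. A single point on the same structures yields a 10.6 kcal/mol barrier at B3LYP/6-31G(d)//B3LYP-D3(BJ)/def2-SVP in the gas phase, in electronic energy, above the separated molecules. The next single point has a 1.2 kcal/mol barrier at B3LYP-D3(BJ)/6-31G(d)//B3LYP-D3(BJ)/def2-SVP in the gas phase, in electronic energy, above the separated molecules, and beside it stands a 7.1 kcal/mol barrier at B3LYP-D3(BJ)/6-31G(d)//B3LYP-D3(BJ)/def2-SVP in the gas phase, in electronic energy, above the complex of the two partners. One caution: in a basis of this size each partner borrows the other's basis functions once the two are close, which lowers the complex and the transition state by a few kcal/mol against the separated molecules (basis-set superposition). The remaining single point comes to a 5.4 kcal/mol barrier at B3LYP-D3(BJ)/def2-TZVP//B3LYP-D3(BJ)/def2-SVP in the gas phase, in electronic energy, above the separated molecules.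

And the other end of the path, the product against the reactants? The optimised structures give a reaction energy of -86.5 kcal/mol at B3LYP-D3(BJ)/def2-SVP in the gas phase, in electronic energy, between the separate, relaxed molecules of the two sides. Single points on them supply a reaction energy of -74.8 kcal/mol at B3LYP/6-31G(d)//B3LYP-D3(BJ)/def2-SVP in the gas phase, in electronic energy, between the separate, relaxed molecules of the two sides and a reaction energy of -86.3 kcal/mol at B3LYP-D3(BJ)/6-31G(d)//B3LYP-D3(BJ)/def2-SVP in the gas phase, in electronic energy, between the separate, relaxed molecules of the two sides. The remaining one stands at a reaction energy of -76.6 kcal/mol at B3LYP-D3(BJ)/def2-TZVP//B3LYP-D3(BJ)/def2-SVP in the gas phase, in electronic energy, between the separate, relaxed molecules of the two sides.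

How far, then, does each barrier lie from the one at the geometry's own level? Keep the same order of levels. For the plain single point with which we began, set against B3LYP-D3(BJ)/def2-SVP, B3LYP/6-31G(d)//B3LYP-D3(BJ)/def2-SVP raises the barrier, counted from the separated molecules, by 8.1 kcal/mol; both barriers are in electronic energy in the gas phase. For the next one, set against B3LYP-D3(BJ)/def2-SVP, B3LYP-D3(BJ)/6-31G(d)//B3LYP-D3(BJ)/def2-SVP lowers the barrier, counted from the separated molecules, by 1.3 kcal/mol; both barriers are in electronic energy in the gas phase. And for the remaining one, set against B3LYP-D3(BJ)/def2-SVP, B3LYP-D3(BJ)/def2-TZVP//B3LYP-D3(BJ)/def2-SVP raises the barrier, counted from the separated molecules, by 2.9 kcal/mol; both barriers are in electronic energy in the gas phase.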